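`CC(C)/[CH:4]=[S+:9]/[O-:6].Clc1cccc([C:2]#[CH:1])c1>>CC(C)[C@@H:4]1[S:9][O:6][CH:1]=[C:2]1c1cccc(Cl)c1`

`CC(C)/[CH:4]=[S+:9]/[O-:6].CC(C)(C)[C:2]#[CH:1]>>CC(C)[C@H:4]1[S:9][O:6][CH:1]=[C:2]1C(C)(C)C`

The two reactions drawn here belong to one class: read from left to right, each is a 1,3-dipolar cycloaddition of a sulfine (a thiocarbonyl oxide) to an alkyne.

The sulfine is the same molecule in both reactions: C4 bears an isopropyl group and one hydrogen and is double-bonded to S9, S9 carries a positive formal charge, and O6, singly bonded to S9, carries a negative one. The alkyne is terminal in both reactions as well, with a hydrogen on C1 and a triple bond between C2 and C1. In the 3-chlorophenyl member and the tert-butyl member alike, two new bonds form: C4-C2 joins the carbon end of the sulfine to the substituted alkyne carbon, and O6-C1 joins the oxygen end to the terminal alkyne carbon. C4-S9 drops to a single bond, and C2-C1 ends as a double bond. No pair of atoms is separated. The one group that is changed sits directly on C2, an atom that gains a bond. In the 3-chlorophenyl member, C2 carries a benzene ring with chlorine at the meta position; in the tert-butyl member, C2 carries a quaternary carbon with three methyl groups. Each product is a five-membered ring of C4, S9, O6, C1 and C2 with no formal charges, in which sulfur and oxygen are bonded to each other, C1 carries its hydrogen, and C4 holds the isopropyl group.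

Both members' barriers are counted from the separated molecules; one set of geometries, from B3LYP-D3(BJ)/def2-SVP, serves both kinds of energy, and the harmonic frequencies come from there too; all barriers here come from one level, B3LYP-D3(BJ)/def2-SVP, in the gas phase; no lower barrier is named where the two lie within 1.0 kcal/mol; the zero-point-corrected energy is the electronic energy plus the zero-point energy of the harmonic vibrations.

The 3-chlorophenyl member's barrier stands at 9.3 kcal/mol and the tert-butyl member's at 14.9 kcal/mol in electronic energy; between the two lies a gap of 5.6 kcal/mol, the 3-chlorophenyl member being the lower.

The barriers in the zero-point-corrected energy are 10.2 kcal/mol for the 3-chlorophenyl member and 16.1 kcal/mol for the tert-butyl member: the 3-chlorophenyl member has the lower barrier, by 5.9 kcal/mol.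

The barriers move by +0.9 kcal/mol for the 3-chlorophenyl member and by +1.2 kcal/mol for the tert-butyl member between electronic energy and the zero-point-corrected energy; the tert-butyl member's barrier less the 3-chlorophenyl member's makes a gap of +5.6 kcal/mol before the change and of +5.9 kcal/mol after, a move of 0.3 kcal/mol.

For the 562 pairs counted in this class, which 457 reactions make up, a gap moves by 0.1 kcal/mol in the median where a barrier moves by 1.0 kcal/mol (sizes alone), and by 0.3 kcal/mol or less in eight pairs of ten; among the 276 pairs with a called gap in electronic energy the order is the same in the zero-point-corrected energy for 256, the other way round for none and too close to call for 20; this pair is among those counted.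

If a further pair of this class is in question, the gap in electronic energy carries over to the zero-point-corrected energy as it is, within 0.3 kcal/mol in eight cases of ten; against a gap's 0.1 kcal/mol, a barrier's own median move is 1.0 kcal/mol: twice as much or more; these numbers are on the change of the kind of energy alone, not on how true the harmonic treatment is.

The gap of this pair moves by 0.3 kcal/mol, which lies within the 0.3 kcal/mol that covers eight cases of ten; the order of the two holds, with the 3-chlorophenyl member the lower in electronic energy as in the zero-point-corrected energy.

How often such an estimate holds was counted on some computed cases of the class; for further cases it may hold less often.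

The def2-SVP basis is too small for the bonds of oxidised sulfur. Outside that comparison, on the same geometries, the more reliable ωB97M-V/def2-TZVP gives electronic barriers of 20.7 kcal/mol for the 3-chlorophenyl member and 25.9 kcal/mol for the tert-butyl member.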